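At the reactant end of the path nothing has changed yet, and every bond stands as drawn in `C[S@:4](=O)Cc1ccccc1.C[C:5](=[O:2])[O:9][OH:7]>>C[S@:4](=O)(Cc1ccccc1)=[O:7].C[C:5]([OH:2])=[O:9]`. The step drawn here, read from left to right, is an oxidation of a sulfoxide to a sulfone by a peracid.

Take the left side one molecule at a time. The sulfoxide `C[S@:4](=O)Cc1ccccc1` has S4 at its centre. Three groups sit on that sulfur: a methyl group, a benzyl group and one oxygen, drawn with a double bond. The benzyl group reaches S4 through its methylene carbon, and that carbon joins the sulfur to a phenyl ring of six carbons. The ring itself stands one atom away from S4.

The peracid `C[C:5](=[O:2])[O:9][OH:7]` is a short chain. C5 carries a methyl group, a double bond to O2 and a single bond to O9. O9 is joined to O7 by a single bond, and O7 carries H7. The reacting end of this molecule is therefore an oxygen-oxygen link with a hydrogen on it, and the carbon next to that link bears the doubly bonded O2.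

Now read across the arrow. Two bonds form and two break. S4-O7 forms, and the sulfur gains its second oxygen. O7-O9 breaks, and O7 leaves the peracid. O7-H7 breaks as well, so O7 ends up bonded to S4 alone. H7 does not leave with O7: H7-O2 forms, and the hydrogen lands on the oxygen that was doubly bonded to C5.

That new bond changes the picture at C5. C5-O2 drops to a single bond, and O9-C5 rises to a double bond. The two oxygens on C5 have swapped roles: O2 is now the hydroxyl oxygen and O9 the carbonyl oxygen.

The right side shows the result. The sulfone `C[S:4](=O)(=[O:7])Cc1ccccc1` has S4 bearing the methyl group, the benzyl group and two oxygens, one of them O7. The acetic acid `C[C:5](=[O:9])[OH:2]` has C5 bearing its methyl group, O9 and the hydroxyl group made of O2 and the former H7. The methyl groups, the methylene carbon and the phenyl ring keep all their drawn bonds from one side of the arrow to the other.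

Counted from the complex of the two partners, the energies are electronic, at B3LYP-D3(BJ)/def2-SVP in the gas phase; how far a bond has come is measured by the share made of its change in Wiberg bond order from end to end of the path. The barrier comes to 12.5 kcal/mol, the reaction energy to -65.6 kcal/mol. The saddle point has S4-O7 at 2.13 Å (bond order 0.34), H7-O2 at 1.69 Å (bond order 0.13), O7-H7 at 1.00 Å (bond order 0.73) and O7-O9 at 1.80 Å (bond order 0.52). The 47 steps of its class, computed alike, have a median of 24% for how far the four forming and breaking bonds have come at the saddle point, and eight of ten lie between 21% and 26%; here it is 23% on the mean: this step lies inside that span. These steps split at their median reaction energy, -64.1 kcal/mol: the more downhill half has its saddle points at a median of 23%, the other half at 25%: 2 points apart, the more downhill half the less far along, but step by step the tie is weak (a correlation of +0.46 between reaction energy and progress; under +0.50): in this class the two halves do not part clearly; this step is of the more downhill half. Its class beside two others computed alike, in the order of their median reaction energies; each gives that median and the median of how far the bonds have come at the saddle points: this step's own class, 47 steps: -64.1 kcal/mol, 24%; 68 steps of the kind a 1,3-dipolar cycloaddition of a nitrone to a nitrile: -16.6 kcal/mol, 40%; 46 steps of the kind a five-centre loss of nitrous acid from a nitroalkane: +17.8 kcal/mol, 61%. A next step of this step's class has 3 points to allow for around the class's median: eight of ten or more of its steps keep within that. The def2-SVP basis is too small for the bonds of oxidised sulfur. This step's reaction energy is better taken from ωB97M-V/def2-TZVP, which on the same geometries gives -79.1 kcal/mol. At ωB97M-V/def2-TZVP the median reaction energy for this step's class would be about -78 kcal/mol in place of -64.1 kcal/mol.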